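Take the groups on and next to the reacting atoms in the reaction as drawn, `CC[C:3]#[N+:4][CH2-:5].CS[CH:6]=[CH2:7]>>CC[C:3]1=[N:4][CH2:5][CH2:7][C@H:6]1SC`: an ethyl group on C3, two hydrogens on C5, a methylthio group on C6, two hydrogens on C7.

As drawn, from left to right, this step is a 1,3-dipolar cycloaddition of a nitrile ylide to an alkene.

The nitrile ylide, `[CH2-:5][N+:4]#[C:3]CC`, has C3, N4 and C5 in a row. C3 carries the ethyl group and is joined to N4 by a triple bond. N4 bears a formal positive charge and has C3 and C5 as its two neighbours. C5 is a methylene end with a formal negative charge, and the molecule as a whole is neutral. The alkene, `[CH2:7]=[CH:6]SC`, is methyl vinyl sulfide. Its double bond joins C6 and C7. C6 carries one hydrogen and the sulfur of the methylthio group, while C7 is a methylene end with two hydrogens.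

The two ends of the ylide differ as drawn, and the two ends of the alkene differ as well. Two pairings of these ends can be drawn, and this reaction has one of them. Two bonds form: C3-C6 joins the carbon with the ethyl group to the carbon with the sulfur, and C5-C7 joins the two methylene ends. In the same step C6-C7 drops to a single bond.

The product, `CC[C:3]1=[N:4][CH2:5][CH2:7][C@H:6]1SC`, has a new ring of five atoms, made up of C3, N4, C5, C7 and C6. A carbon-nitrogen double bond joins C3 and N4, and C3 keeps its ethyl group. C6 now bears the methylthio group and one hydrogen and is a stereocentre, drawn with one configuration. The formal charges are gone.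

In this class two molecules meet at the saddle point; level, geometries and harmonic frequencies: B3LYP-D3(BJ)/def2-SVP, gas phase; both barriers count from the separated molecules.

The energy that vibrations keep at absolute zero, the zero-point energy, differs between starting point and saddle point: that difference is added.

4.2 kcal/mol in electronic energy, 5.2 kcal/mol with zero-point energy: a correction of +1.0 kcal/mol.

Over 104 counted reactions of the class: a median of +1.4 kcal/mol, +1.0 kcal/mol to +1.6 kcal/mol for four in five.

A margin of 0.4 kcal/mol around the electronic barrier plus 1.4 kcal/mol took in at least four in five of these reactions: keep it for a further reaction.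

4.2 kcal/mol plus 1.4 kcal/mol makes 5.6 kcal/mol; computed: 5.2 kcal/mol; the gap, 0.4 kcal/mol, lies inside the margin.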